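Let us start with what the forecaster had in front of it. It saw the two drawn molecules, the product, the list of bonds that change, and the method to be used. It saw no energy, no distance and no bond order from the calculation. The reaction as drawn is `FC(F)(F)[C:1]([CH:4]=[CH2:6])=[CH2:5].N#C/[CH:8]=[CH:7]/Cl>>N#C[C@@H:8]1[CH2:5][C:1](C(F)(F)F)=[CH:4][CH2:6][C@H:7]1Cl`. To fix the names, partner A is `[CH2:6]=[CH:4][C:1](=[CH2:5])C(F)(F)F`, which bears C1, C4, C5 and C6, and partner B is `N#C/[CH:8]=[CH:7]/Cl`, which bears C7 and C8. On the board we can read the bookkeeping straight off the drawings. C6-C7 forms and C5-C8 forms, so a six-membered carbon ring closes in the product. C4-C1 rises to a double bond. C6-C4 drops to a single bond, C1-C5 drops to a single bond, and C7-C8 drops to a single bond. The trifluoromethyl group stands on C1, the cyano group on C8 and the chlorine on C7.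

Now the reasoning from the structures alone. The forecaster reasoned that the trifluoromethyl group pulls electron density out of the four-carbon partner. It thought that the cyano group and the chlorine leave the two-carbon partner short of electrons as well. With neither side a good donor, the forecaster expected a wide orbital gap, and so it expected a raised barrier. On the new bonds, the forecaster argued that the cyano group polarises its partner toward a greater accepting coefficient on C7. It judged C6 to be the more nucleophilic terminus, and it thought C5 would be deactivated by the neighbouring trifluoromethyl group. From both effects one would expect C6-C7 to be the shorter contact and C5-C8 the longer one. The forecaster assumed that such distances would belong to a saddle point midway along the path, so its guess was central.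

We turn to the optimised saddle point, where the reacting atoms form a ring of six atoms in the exo shape. For the contact at the unsubstituted end of partner A we find a C6-C7 distance of 2.19 Å at the transition state. The forecast of 2.15 Å for C6-C7 was 0.04 Å too short, which counts as a hit. At the other end the structure has a C5-C8 distance of 2.33 Å. On this second contact, the forecast of 2.35 Å for C5-C8 was 0.02 Å too long, which counts as a hit.

Next we ask how much bonding these distances carry. A word on definitions: bond orders are Wiberg bond orders in the IAO basis and charges are IAO charges, at B3LYP-D3(BJ)/def2-SVP. At the saddle point, C6-C7 has covered 37% of the way to its product bond order at the transition state, and C5-C8 has covered 32% of the way to its product bond order. The summary figure is that on average the two forming bonds stand at 35% of their change in bond order. Regarding the place of the saddle point on the path, the blind forecast that the transition state would be central does not hold: the saddle point is early.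

What does the approach cost? For the energies our convention is this: what follows is electronic energy with zero-point energy at B3LYP-D3(BJ)/def2-TZVP on geometries from B3LYP-D3(BJ)/def2-SVP in the gas phase wherever nothing else is named, with each barrier counted from the separated molecules. Splitting the electronic climb into its parts, the 18.5 kcal/mol of electronic energy to distort partner A, the 11.4 kcal/mol of electronic energy to distort partner B and the electronic interaction energy of -16.9 kcal/mol between them add up to the barrier of 13.0 kcal/mol in electronic energy above the separated molecules at B3LYP-D3(BJ)/def2-SVP in the gas phase. With the bigger basis set and the zero-point term included, the calculation arrives at a barrier of 17.9 kcal/mol in electronic energy with zero-point energy above the separated molecules at B3LYP-D3(BJ)/def2-TZVP//B3LYP-D3(BJ)/def2-SVP in the gas phase. Set against that number, the blind forecast of 25.0 kcal/mol for the barrier in electronic energy with zero-point energy above the separated molecules at B3LYP-D3(BJ)/def2-TZVP//B3LYP-D3(BJ)/def2-SVP in the gas phase was 7.1 kcal/mol too high.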